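Look at the drawing with me: `N#C[C:4]1=[C:7](C2CC2)[C@H:9]2O[C@@H:5]1[CH:1]=[CH:8]2>>N#C[c:4]1[c:7](C2CC2)[cH:9]o[cH:5]1.[CH:8]#[CH:1]`. What sits where? The cyano group sits on C4 and the cyclopropyl group on C7, and a double bond joins those two carbons. Next to them stand the bridgeheads: C4 is bonded to C5, and C7 to C9. An oxygen bridges C5 and C9. The remaining carbons, C1 and C8, carry only hydrogen and are joined to each other by a double bond.

The step drawn here, read from left to right, is a retro-Diels-Alder loss of an alkyne from a 7-oxanorbornadiene to a furan.

Which bonds must go? C5-C1 and C9-C8 break. That frees C1 and C8 as acetylene and leaves a five-membered ring made of C4, C7, C9, C5 and the oxygen.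

What would you predict from the structures alone? You would expect the new furan ring to give the step a strong push. The forecaster reasoned that the oxygen bridge should weaken the bicycle and lower the barrier. It judged that plain acetylene should be a less rewarding loss than a substituted alkyne. The forecaster concluded that the barrier should sit somewhat above the easiest cases of this family. It also reasoned that the step should run downhill in electronic energy.

How high is the climb, then? Unless something else is named, an energy here is an electronic energy at ωB97M-V/def2-TZVP on geometries from B3LYP-D3(BJ)/def2-SVP in the gas phase, and a barrier is counted from the reactant at its lowest located minimum. Crossing the saddle point takes a barrier in electronic energy above the reactant at its lowest located minimum at ωB97M-V/def2-TZVP//B3LYP-D3(BJ)/def2-SVP in the gas phase that comes to 43.0 kcal/mol. The blind forecast of 37.0 kcal/mol for the barrier in electronic energy above the reactant at its lowest located minimum at ωB97M-V/def2-TZVP//B3LYP-D3(BJ)/def2-SVP in the gas phase lies 6.0 kcal/mol under the calculated value.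

But is that the only number you can quote for this saddle point? Bring in the zero-point energy and you get a barrier in electronic energy with zero-point energy above the reactant at its lowest located minimum at ωB97M-V/def2-TZVP//B3LYP-D3(BJ)/def2-SVP in the gas phase that comes to 39.7 kcal/mol. Next comes enthalpy, with a barrier in enthalpy above the reactant at its lowest located minimum at ωB97M-V/def2-TZVP//B3LYP-D3(BJ)/def2-SVP in the gas phase that comes to 40.2 kcal/mol.

The free energy of activation is the difference in Gibbs free energy between the saddle point and the starting species, the quantity that enters the rate constant of a step. Here you meet a barrier in free energy (harmonic, 1 atm) above the reactant at its lowest located minimum at ωB97M-V/def2-TZVP//B3LYP-D3(BJ)/def2-SVP in the gas phase that comes to 40.5 kcal/mol. Change the treatment of the low modes and you have a barrier in free energy (low modes after Grimme, 1 atm) above the reactant at its lowest located minimum at ωB97M-V/def2-TZVP//B3LYP-D3(BJ)/def2-SVP in the gas phase that comes to 39.8 kcal/mol. Now switch the standard state: the calculation shows a barrier in free energy (harmonic, 1 M) above the reactant at its lowest located minimum at ωB97M-V/def2-TZVP//B3LYP-D3(BJ)/def2-SVP in the gas phase that comes to 40.5 kcal/mol. Its partner with the other treatment of the low modes is a barrier in free energy (low modes after Grimme, 1 M) above the reactant at its lowest located minimum at ωB97M-V/def2-TZVP//B3LYP-D3(BJ)/def2-SVP in the gas phase that comes to 39.8 kcal/mol.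

Where does the count begin? The path has a starting point of its own, and from there you read a barrier in electronic energy above the minimum at the reactant end of the path at ωB97M-V/def2-TZVP//B3LYP-D3(BJ)/def2-SVP in the gas phase that comes to 43.0 kcal/mol.

And where does the step lead? The step has a 13.2 kcal/mol reaction energy in electronic energy between the minima at the two ends of the path at B3LYP-D3(BJ)/def2-SVP in the gas phase. The path shows a 15.6 kcal/mol reaction energy in electronic energy between the minima at the two ends of the path at ωB97M-V/def2-TZVP//B3LYP-D3(BJ)/def2-SVP in the gas phase. The calculation finds an 18.9 kcal/mol reaction energy in electronic energy between the separate, relaxed molecules of the two sides at ωB97M-V/def2-TZVP//B3LYP-D3(BJ)/def2-SVP in the gas phase. The blind forecast of -9.0 kcal/mol for the reaction energy in electronic energy between the separate, relaxed molecules of the two sides at ωB97M-V/def2-TZVP//B3LYP-D3(BJ)/def2-SVP in the gas phase lies 27.9 kcal/mol under the calculated value.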